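`c1ccc([N+:3]#[C-:11])nc1.C[c:8]1[n:4][n:10][c:9](C)[n:6][n:5]1`

In the drawn structures the isocyanide carbon C11 is terminal and is bonded to N3, and N3 bears a pyridine ring at the ring carbon next to the ring nitrogen. In the six-membered tetrazine ring, C8 and C9 stand opposite each other. Each of them carries a methyl group and sits between two ring nitrogens: N4 and N5 on C8, N10 and N6 on C9. The reaction as drawn is `c1ccc([N+:3]#[C-:11])nc1.C[c:8]1[n:4][n:10][c:9](C)[n:6][n:5]1>>C[C@@:8]12/[C:11](=[N:3]\c3ccccn3)[C@@:9](C)([N:10]=[N:4]1)[N:6]=[N:5]2`. The step drawn here, read from left to right, is a [4+1] cycloaddition of an isocyanide to a 1,2,4,5-tetrazine.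

C11-C8 and C11-C9 form, so C11 comes to bridge the two methyl-bearing carbons. In the product N5-N6 and N10-N4 are drawn as double bonds, C8-N5, C8-N4, C9-N6 and C9-N10 are single, and C11 is doubly bonded to N3. The saddle point and the minima on both sides were optimised at B3LYP-D3(BJ)/def2-SVP, and every other level is a single point on those geometries. How high is the barrier of this step at each level, and how far does each differ from the level of the geometry?

Unless something else is named, an energy here is an electronic energy at B3LYP-D3(BJ)/def2-SVP in the gas phase, and a barrier is counted from the separated molecules. The reference for this step is a barrier in electronic energy above the separated molecules at B3LYP-D3(BJ)/def2-SVP in the gas phase that comes to 13.4 kcal/mol. The first single point gives a barrier in electronic energy above the separated molecules at PBE0-D3(BJ)/def2-SVP//B3LYP-D3(BJ)/def2-SVP in the gas phase that comes to 8.1 kcal/mol. The next brings a barrier in electronic energy above the separated molecules at ωB97X-D/def2-SVP//B3LYP-D3(BJ)/def2-SVP in the gas phase that comes to 15.7 kcal/mol. Changing the basis set gives a barrier in electronic energy above the separated molecules at ωB97X-D/6-311+G(d,p)//B3LYP-D3(BJ)/def2-SVP in the gas phase that comes to 16.4 kcal/mol. The remaining single point yields a barrier in electronic energy above the separated molecules at M06-2X/6-311+G(d,p)//B3LYP-D3(BJ)/def2-SVP in the gas phase that comes to 15.5 kcal/mol.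

Where does the product side lie at these levels? The reference here is a reaction energy in electronic energy between the separate, relaxed molecules of the two sides at B3LYP-D3(BJ)/def2-SVP in the gas phase that comes to -10.9 kcal/mol. The same order of single points opens with a reaction energy in electronic energy between the separate, relaxed molecules of the two sides at PBE0-D3(BJ)/def2-SVP//B3LYP-D3(BJ)/def2-SVP in the gas phase that comes to -20.5 kcal/mol. Next stands a reaction energy in electronic energy between the separate, relaxed molecules of the two sides at ωB97X-D/def2-SVP//B3LYP-D3(BJ)/def2-SVP in the gas phase that comes to -13.8 kcal/mol. Then comes a reaction energy in electronic energy between the separate, relaxed molecules of the two sides at ωB97X-D/6-311+G(d,p)//B3LYP-D3(BJ)/def2-SVP in the gas phase that comes to -13.1 kcal/mol. The series closes with a reaction energy in electronic energy between the separate, relaxed molecules of the two sides at M06-2X/6-311+G(d,p)//B3LYP-D3(BJ)/def2-SVP in the gas phase that comes to -10.2 kcal/mol.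

That leaves the barrier measured against the level of the geometry, in the same order. Going from B3LYP-D3(BJ)/def2-SVP to PBE0-D3(BJ)/def2-SVP//B3LYP-D3(BJ)/def2-SVP, in electronic energy in the gas phase, lowers the barrier, counted from the separated molecules, by 5.3 kcal/mol. Next, going from B3LYP-D3(BJ)/def2-SVP to ωB97X-D/def2-SVP//B3LYP-D3(BJ)/def2-SVP, in electronic energy in the gas phase, raises the barrier, counted from the separated molecules, by 2.3 kcal/mol. In the same way, going from B3LYP-D3(BJ)/def2-SVP to ωB97X-D/6-311+G(d,p)//B3LYP-D3(BJ)/def2-SVP, in electronic energy in the gas phase, raises the barrier, counted from the separated molecules, by 3.0 kcal/mol. Finally, going from B3LYP-D3(BJ)/def2-SVP to M06-2X/6-311+G(d,p)//B3LYP-D3(BJ)/def2-SVP, in electronic energy in the gas phase, raises the barrier, counted from the separated molecules, by 2.1 kcal/mol.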